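In `O=[C:5]=[C:2](F)F.CC[C:9]#[C:4]Cl>>CC[C:9]1=[C:4](Cl)[C:5](=O)[C:2]1(F)F`, two bonds have to be made, C2-C9 and C5-C4. What else has to change? C2-C5, drawn double in the reactant, drops to a single bond. C4-C9 is drawn triple on the left and double on the right. The step drawn here, read from left to right, is a [2+2] cycloaddition of a ketene with an alkyne to a cyclobutenone.

What can the drawing be trusted for? It shows that C2, C5, C4 and C9 close a ring of four carbons, in which C9 carries the ethyl group, C4 the chlorine, C5 the carbonyl oxygen and C2 both fluorines. The height of the barrier cannot be read from any of this, and a barrier is always a barrier at some level.

So what has to be known? The saddle point and the minima on both sides were optimised at B3LYP-D3(BJ)/def2-SVP, and every other level here is a single point on those geometries. Three questions stand open. What does each of the three other levels do to the barrier, and in which direction? How high is the barrier at each level? And what is the reaction energy at each?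

What follows is electronic energy at B3LYP-D3(BJ)/def2-SVP in the gas phase, with each barrier counted from the separated molecules, wherever nothing else is named.

A sceptic asks for the differences before trusting any figure. To begin, from B3LYP-D3(BJ)/def2-SVP to B3LYP/6-31G(d)//B3LYP-D3(BJ)/def2-SVP the barrier, counted from the separated molecules, rises by 4.1 kcal/mol; both barriers are in electronic energy in the gas phase. What of a second functional on the basis set of the geometry's own level? There, from B3LYP-D3(BJ)/def2-SVP to ωB97X-D/def2-SVP//B3LYP-D3(BJ)/def2-SVP the barrier, counted from the separated molecules, rises by 4.3 kcal/mol; both barriers are in electronic energy in the gas phase. And with that functional on a third basis set, from B3LYP-D3(BJ)/def2-SVP to ωB97X-D/6-311+G(d,p)//B3LYP-D3(BJ)/def2-SVP the barrier, counted from the separated molecules, rises by 3.9 kcal/mol; both barriers are in electronic energy in the gas phase.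

Those are differences; what are the barriers themselves? The starting figure is a 2.9 kcal/mol barrier above the separated molecules, in electronic energy at B3LYP-D3(BJ)/def2-SVP in the gas phase. Taken in the order of the shifts, the next level has a 7.0 kcal/mol barrier above the separated molecules, in electronic energy at B3LYP/6-31G(d)//B3LYP-D3(BJ)/def2-SVP in the gas phase. The second functional on the shared basis set comes to a 7.2 kcal/mol barrier above the separated molecules, in electronic energy at ωB97X-D/def2-SVP//B3LYP-D3(BJ)/def2-SVP in the gas phase. In the remaining case the calculation finds a 6.8 kcal/mol barrier above the separated molecules, in electronic energy at ωB97X-D/6-311+G(d,p)//B3LYP-D3(BJ)/def2-SVP in the gas phase.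

How much energy separates the two sides of the drawing? The geometry's own level gives a reaction energy that comes to -80.8 kcal/mol between the separate, relaxed molecules of the two sides, in electronic energy at B3LYP-D3(BJ)/def2-SVP in the gas phase. For the next level the computed value is a reaction energy that comes to -78.4 kcal/mol between the separate, relaxed molecules of the two sides, in electronic energy at B3LYP/6-31G(d)//B3LYP-D3(BJ)/def2-SVP in the gas phase. The second functional on the shared basis set yields a reaction energy that comes to -85.8 kcal/mol between the separate, relaxed molecules of the two sides, in electronic energy at ωB97X-D/def2-SVP//B3LYP-D3(BJ)/def2-SVP in the gas phase. The remaining level has a reaction energy that comes to -83.5 kcal/mol between the separate, relaxed molecules of the two sides, in electronic energy at ωB97X-D/6-311+G(d,p)//B3LYP-D3(BJ)/def2-SVP in the gas phase.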